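Two molecules meet here, `c1ccc(-[c:6]2o[cH:4][cH:3][cH:1]2)cc1` and `FC(F)[CH:2]=[O:8]`. In the first, a five-membered ring holds one oxygen and four carbons. The two carbons joined to that ring oxygen are C6 and C4: C6 bears the phenyl group and C4 bears a hydrogen. C1 stands next to C6, and C3 next to C4. In the second molecule, C2 carries the difluoromethyl group, a hydrogen and the double bond to O8.

The carbonyl group can span C6 and C4 in two orientations. The ortho pairing, `c1ccc(-[c:6]2o[cH:4][cH:3][cH:1]2)cc1.FC(F)[CH:2]=[O:8]>>FC(F)[C@@H:2]1[C@:6]2(c3ccccc3)O[C@@H:4]([CH:3]=[CH:1]2)[O:8]1`, forms C6-C2 and C4-O8. The meta pairing, `c1ccc(-[c:6]2o[cH:4][cH:3][cH:1]2)cc1.FC(F)[CH:2]=[O:8]>>FC(F)[C@H:2]1[C@@H:4]2O[C@@:6](c3ccccc3)([CH:1]=[CH:3]2)[O:8]1`, forms C4-C2 and C6-O8. Either way the reacting atoms form a ring of six atoms at the transition state. In both pairings C2-O8 drops to a single bond, C6-C1 and C3-C4 drop to single bonds, and C1-C3 rises to a double bond. Each pairing comes in an exo and an endo form, which gives four paths: exo ortho, endo meta, endo ortho and exo meta.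

The forecaster reasoned that the difluoromethyl group would make C2 the site that accepts electrons from the ring. It thought that the phenyl group on C6 would push donor character out to C4, which would then be the most nucleophilic end. The forecaster expected that C4 would join C2 while positive character would build at C6, where the ring oxygen and the phenyl group should stabilise it. The forecaster expected that both meta paths would lie below both ortho paths. The forecaster argued that the difluoromethyl group would offer no pi system to the ring and that the endo approach would cost repulsion against it. It expected that the exo path would lie slightly below the endo path within each pairing.

Here the level is ωB97M-V/def2-TZVP//B3LYP-D3(BJ)/def2-SVP in the gas phase, energies are told in electronic energy and a barrier is measured from the separated molecules, save where something else is named. The blind forecast that the barriers would rise in the order the exo meta path, the endo meta path, the exo ortho path and the endo ortho path does not hold: in rising order of the barrier in electronic energy above the separated molecules at ωB97M-V/def2-TZVP//B3LYP-D3(BJ)/def2-SVP in the gas phase: the endo meta path, 15.6 kcal/mol, and the exo meta path, 16.1 kcal/mol, about the same; the endo ortho path, 18.6 kcal/mol; the exo ortho path, 20.1 kcal/mol.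

Within the meta pairing, the barrier in electronic energy above the separated molecules at ωB97M-V/def2-TZVP//B3LYP-D3(BJ)/def2-SVP in the gas phase of the exo meta path and that of the endo meta path lie 0.5 kcal/mol apart, which counts as about the same. The endo meta path and the exo meta path lie too close to name a winner. Between the two endo paths, the barrier in electronic energy above the separated molecules at ωB97M-V/def2-TZVP//B3LYP-D3(BJ)/def2-SVP in the gas phase of the endo ortho path lies 3.0 kcal/mol above that of the endo meta path. Across both pairing and form, the barrier in electronic energy above the separated molecules at ωB97M-V/def2-TZVP//B3LYP-D3(BJ)/def2-SVP in the gas phase of the endo meta path lies 4.5 kcal/mol below that of the exo ortho path. The four paths span a range of 4.5 kcal/mol between the lowest and the highest value of the barrier in electronic energy above the separated molecules at ωB97M-V/def2-TZVP//B3LYP-D3(BJ)/def2-SVP in the gas phase in the series. A second set of barriers accompanies these. The meta pairing has a 14.7 kcal/mol barrier in electronic energy above the separated molecules at B3LYP-D3(BJ)/def2-SVP in the gas phase on the endo meta path and a 14.7 kcal/mol barrier in electronic energy above the separated molecules at B3LYP-D3(BJ)/def2-SVP in the gas phase on the exo meta path. The ortho pairing has a 17.9 kcal/mol barrier in electronic energy above the separated molecules at B3LYP-D3(BJ)/def2-SVP in the gas phase on the endo ortho path and a 19.3 kcal/mol barrier in electronic energy above the separated molecules at B3LYP-D3(BJ)/def2-SVP in the gas phase on the exo ortho path.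

The transition states come next, and bond orders are Wiberg bond orders in the IAO basis, at B3LYP-D3(BJ)/def2-SVP. The transition state is central in all four paths. Among the meta paths, C4-C2 has made 71% of its change in bond order at the transition state of the endo meta path, and C6-O8 has made 36% of its change in bond order. At the transition state of the endo meta path, C4-C2 is further along than C6-O8. The exo partner has the same two bonds: C4-C2 has made 69% of its change in bond order at the transition state of the exo meta path, and C6-O8 has made 34% of its change in bond order. At the transition state of the exo meta path, C6-O8 is less advanced than C4-C2. In the ortho pairing the new bonds are the other two: C6-C2 has made 59% of its change in bond order at the transition state of the exo ortho path, and C4-O8 has made 46% of its change in bond order. For its endo form, C6-C2 has made 61% of its change in bond order at the transition state of the endo ortho path, and C4-O8 has made 46% of its change in bond order. A further measure sets the four transition states side by side: in rising order of the synchronicity at the transition state: the exo meta path, 0.66, and the endo meta path, 0.67, about the same; the endo ortho path, 0.87, and the exo ortho path, 0.88, about the same.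

Now the products. The meta products come with a reaction energy of -3.1 kcal/mol in electronic energy between the separate, relaxed molecules of the two sides at ωB97M-V/def2-TZVP//B3LYP-D3(BJ)/def2-SVP in the gas phase on the endo meta path and a reaction energy of -4.4 kcal/mol in electronic energy between the separate, relaxed molecules of the two sides at ωB97M-V/def2-TZVP//B3LYP-D3(BJ)/def2-SVP in the gas phase on the exo meta path. The ortho products come with a reaction energy of -2.2 kcal/mol in electronic energy between the separate, relaxed molecules of the two sides at ωB97M-V/def2-TZVP//B3LYP-D3(BJ)/def2-SVP in the gas phase on the exo ortho path and a reaction energy of -1.7 kcal/mol in electronic energy between the separate, relaxed molecules of the two sides at ωB97M-V/def2-TZVP//B3LYP-D3(BJ)/def2-SVP in the gas phase on the endo ortho path. Does the reaction energy go along with the barrier here?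

Among the four paths, in every pair that differs in both, the lower barrier in electronic energy above the separated molecules at ωB97M-V/def2-TZVP//B3LYP-D3(BJ)/def2-SVP in the gas phase goes with the lower reaction energy between the separate, relaxed molecules of the two sides; in two further pairs the barrier differs though the reaction energy does not.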